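The question: in the step `FC(F)[C:5]#[N+:9][S-:7].C[C:4](c1c(F)c(F)c(F)c(F)c1F)=[O:2]>>C[C@:4]1(c2c(F)c(F)c(F)c(F)c2F)[C:5](C(F)F)=[N:9][S:7][O:2]1`, which bonds change between the labelled atoms, and how high is the barrier?

The nitrile sulfide `FC(F)[C:5]#[N+:9][S-:7]` carries a difluoromethyl group on C5, and C5 is joined by a triple bond to N9, which bears the positive formal charge. S7, the terminal atom, is bonded to N9 alone and bears the negative formal charge. The ketone `C[C:4](=[O:2])c1c(F)c(F)c(F)c(F)c1F` has a methyl group and a pentafluorophenyl ring on the carbonyl carbon C4, and C4 is joined to O2 by a double bond. That ring carries fluorine on all five of its free positions, the two positions next to its link to C4 included.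

The step drawn here, read from left to right, is a 1,3-dipolar cycloaddition of a nitrile sulfide to a carbonyl group. This way round is one of two ways in which these two partners could add; calculation alone does not settle which way such partners take in an experiment.

The reacting atoms are C5 and S7 of the nitrile sulfide and C4 and O2 of the carbonyl group. Two bonds form: C5-C4 joins the nitrile carbon to the carbonyl carbon, and S7-O2 joins the sulfur to the carbonyl oxygen. C5-N9 drops to a double bond, and C4-O2 drops to a single bond. The formal charges on N9 and S7 are gone in the product `C[C@@:4]1(c2c(F)c(F)c(F)c(F)c2F)[O:2][S:7][N:9]=[C:5]1C(F)F`, which holds a new five-membered ring of C4, C5, N9, S7 and O2. C4 now bears four different groups and is a stereocentre, drawn as one enantiomer: the methyl group, the pentafluorophenyl ring, O2 and C5. C5 now bears C4 beside its difluoromethyl group, and S7 now bears O2 beside N9.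

The two barriers are taken from the separated molecules; one level serves throughout, B3LYP-D3(BJ)/def2-SVP, for geometries and harmonic frequencies too; free energies are for ideal gases at 1 atm each, 298.15 K; in this class two molecules meet at the saddle point. Zero-point energy, thermal enthalpy and entropy all change on the way up; the first two changes, and minus the temperature times the third, make the electronic barrier a free energy of activation. On this step a correction of +15.8 kcal/mol links the electronic barrier, 10.5 kcal/mol, to the barrier in free energy, 26.3 kcal/mol. Two molecules become one unit at the saddle point, so free motion turns into vibration: the entropy term alone comes to +15.5 kcal/mol. Counted over 52 of the class's steps, the correction has a median of +13.8 kcal/mol; the middle four fifths reach from +12.3 kcal/mol to +15.1 kcal/mol; the step told here lies over that range. The rule to carry over: electronic barrier plus 13.8 kcal/mol gives the barrier in free energy, within 1.5 kcal/mol for at least four in five counted steps. Here: 10.5 kcal/mol plus 13.8 kcal/mol makes 24.3 kcal/mol, against 26.3 kcal/mol computed: 2.0 kcal/mol apart, outside the margin.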